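Let us put both molecules on the board: the furan `CC[c:7]1o[cH:2][cH:1][cH:4]1`, with its ethyl group on C7, and the alkene `N#C/[CH:6]=[CH:8]/C#N`, with one cyano group on C6 and one on C8. From the same starting structures two paths set out, and the bonds they change are identical; what differs is the product. Path 2 is drawn in full as `CC[c:7]1o[cH:2][cH:1][cH:4]1.N#C/[CH:6]=[CH:8]/C#N>>CC[C@:7]12O[C@H:2]([CH:1]=[CH:4]1)[C@H:8](C#N)[C@H:6]2C#N`, and it ends in `CC[C@@:7]12[CH:4]=[CH:1][C@@H:2](O1)[C@H:8](C#N)[C@H:6]2C#N`. Path 1 ends in `CC[C@@:7]12[CH:4]=[CH:1][C@@H:2](O1)[C@@H:8](C#N)[C@@H:6]2C#N`. Comparing the two drawings atom by atom, we see the configuration at C6 and C8 change, while C7 and C2 are drawn alike in both.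

Now the bonds, one at a time. C7-C6 forms and C2-C8 forms, and these two new bonds tie the partners to each other. C4-C1 rises to a double bond. C7-C4, C1-C2 and C6-C8 each drop to a single bond. In either product a new six-membered ring runs through C7, C6, C8, C2, C1 and C4, and the ring oxygen stays bonded to C7 and C2 as a bridge across it. C7 ends up with the ethyl group, the oxygen and two ring carbons. C6 and C8 each end up with a hydrogen, a cyano group and two ring carbons. At the transition state of each path the reacting atoms form a ring of six atoms.

That leaves several things open on the board. How long are the two forming bonds at each transition state? How far have they come? How high is each barrier above the common starting point, and how do the two paths differ at their saddle points?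

We begin with geometry. The saddle point of path 2 shows C7-C6 at 2.25 Å and C2-C8 at 1.98 Å at the transition state of path 2. To say how far those bonds have come we need a measure, and here by bond order is meant the Wiberg bond order in the IAO basis, at B3LYP-D3(BJ)/def2-SVP. On average the two forming bonds stand at 47% of their change in bond order at the transition state of path 2. We walk along path 1 in the same way, and its saddle point shows C7-C6 at 2.10 Å and C2-C8 at 2.09 Å at the transition state of path 1. On average the two forming bonds stand at 48% of their change in bond order.

Both saddle points now go onto one energy scale, with the separated pair as their shared start. What follows is electronic energy at ωB97M-V/def2-TZVP on geometries from B3LYP-D3(BJ)/def2-SVP in the gas phase wherever nothing else is named, with each barrier counted from the separated molecules. Set side by side, the barrier in electronic energy above the separated molecules at ωB97M-V/def2-TZVP//B3LYP-D3(BJ)/def2-SVP in the gas phase on path 2, 12.7 kcal/mol, and that on path 1, 12.7 kcal/mol, are about the same. How far apart do the two paths stand? The barrier in electronic energy above the separated molecules at ωB97M-V/def2-TZVP//B3LYP-D3(BJ)/def2-SVP in the gas phase of path 1 and that of path 2 lie 0.0 kcal/mol apart, which counts as about the same. For the verdict, path 1 and path 2 lie too close to name a winner.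

With the energies on the board, we return to the two saddle points, one question at a time. What happens to the bond at the carbon with the ethyl group? C7-C6 at the transition state of path 1, 2.10 Å, is shorter than that bond at the transition state of path 2, 2.25 Å. And the other new bond? C2-C8 at the transition state of path 1, 2.09 Å, is longer than that bond at the transition state of path 2, 1.98 Å. Within path 2, C2-C8 at the transition state of path 2, 1.98 Å, is shorter than C7-C6, 2.25 Å. Within path 1, C2-C8 and C7-C6 are about equally far along at the transition state of path 1. How even is the bond making on each path? The synchronicity at the transition state of path 1, 0.98, is larger than that at the transition state of path 2, 0.85. How much of the bond-order change has been made overall? The mean share of their change in bond order that the two forming bonds have made at the transition state of path 2, 47%, and that at the transition state of path 1, 48%, are about the same. Where do the saddle points stand between the two sides of the reaction? The transition state is central in both paths.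

The two products come next. The reaction energy in electronic energy between the separate, relaxed molecules of the two sides at ωB97M-V/def2-TZVP//B3LYP-D3(BJ)/def2-SVP in the gas phase on path 2, -16.8 kcal/mol, and that on path 1, -16.9 kcal/mol, are about the same.

We finish with the barriers again, now at the level of the geometries: the barrier in electronic energy above the separated molecules at B3LYP-D3(BJ)/def2-SVP in the gas phase on path 2, 10.8 kcal/mol, and that on path 1, 11.3 kcal/mol, are about the same.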